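The groups on the reacting atoms can be read off the step as drawn: `C[N-:8][N+:4]#[C:6]C(F)(F)F.Clc1cccc([C:1]#[N:2])c1>>C[n:8]1[n:4][c:6](C(F)(F)F)[n:2][c:1]1-c1cccc(Cl)c1`. As drawn, from left to right, this step is a 1,3-dipolar cycloaddition of a nitrile imine to a nitrile. The nitrile imine `C[N-:8][N+:4]#[C:6]C(F)(F)F` reacts through a chain of three atoms, N8, N4 and C6. N8 carries a methyl group and the formal negative charge, N4 carries the formal positive charge and bears no substituent, and C6 carries a trifluoromethyl group. As drawn, a single bond joins N8 to N4 and a triple bond joins N4 to C6. The nitrile `[N:2]#[C:1]c1cccc(Cl)c1` reacts through C1 and N2, joined by a triple bond. C1 is attached to a benzene ring, and a chlorine stands on that ring meta to the cyano group; N2 is the terminal atom of the cyano group. Two bonds form between the partners: C6-N2 joins the carbon bearing the trifluoromethyl group to the nitrile nitrogen, and N8-C1 joins the nitrogen bearing the methyl group to the nitrile carbon. At the saddle point the reacting atoms form a ring of five atoms. The product carries no formal charge. What is new in it is a triazole ring, in which N8 bears the methyl group, C6 the trifluoromethyl group and C1 the chlorophenyl ring. Geometries from B3LYP-D3(BJ)/def2-SVP; on them electronic energies in the gas phase, barriers from the separated molecules. This step's barrier is 10.0 kcal/mol at B3LYP/def2-SVP and 3.9 kcal/mol at B3LYP-D3(BJ)/def2-SVP: it moves by -6.1 kcal/mol. Among the 39 steps of its class computed alike the median move is -5.7 kcal/mol; between -6.8 kcal/mol and -4.6 kcal/mol lie eight of ten: this step lies inside that span. What carries over to a next step computed alike is the barrier at B3LYP/def2-SVP plus the class's median, with an allowance of 1.1 kcal/mol, as an estimate of the barrier at B3LYP-D3(BJ)/def2-SVP: the sum lay that near in eight of ten or more of the steps counted. This step's own two misses: 6.1 kcal/mol with nothing added, 0.4 kcal/mol with the median added (4.3 kcal/mol against 3.9 kcal/mol); the second is within the allowance. The 39 steps counted include this step.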